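Here is my structure: `COc1cc[c:3]([O:6]C)[c:9](-[c:8]2[cH:1]c(-c3ccccc3O)nc(O)[c:4]2[C:5]#N)[cH:2]1`. Coordinates and energies stem from a neural network potential, OrbMol v2. I begin at the far end, at the benzene ring with its hydroxy group. That ring hangs on a pyridine ring, at the carbon beside the ring nitrogen. I step across the nitrogen to the carbon with another hydroxy group. Next comes C4, and then C8. Going the other way round the pyridine ring, I pass through C1 and reach C8 again. From C8 a single bond leads out to C9. C9 belongs to another benzene ring, and that ring carries a methoxy group on the carbon beyond C2. The part I watch is C9-C8. No bond forms or breaks: this is a rotation about the bond between two aromatic rings, through the flat form. Each ring flanks this bond with its own neighbours. Around C9-C8, C2 bears a hydrogen, C3 bears a methoxy group, C1 bears a hydrogen and C4 bears a cyano group. I sort the labels. O6 hangs on C3, and H1 hangs on C1. C5 is the cyano carbon on C4, and H2 sits on C2.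

The drawing leaves me with questions. Which atoms pass each other? How far are the rings turned at the outset? Does C9-C8 change at the top? Which contacts are the tightest there? How tall is the barrier, and does the finish lie level with the outset?

I take them in order. Going through the plane brings C3 past C1 and C2 past C4. At the outset the twist about C9-C8 is about 50°, at the top 0°, at the finish about 50°. The torsion angle C3-C9-C8-C4 measures 180° at the top. Now I check the bond and the angle beside it. C9-C8 comes to 1.50 Å at the top, against 1.48 Å at the outset and 1.48 Å at the finish. The angle C3-C9-C8 runs from 121° at the outset to 124° at the top and to 121° at the finish. I look along each edge of the molecule next. On the edge where C3 faces C1, the closest contact at the top is O6···H1 at 1.93 Å. On the edge where C2 faces C4, the closest contact at the top is H2···C5 at 2.04 Å. The potential was trained to match ωB97M-V with def2-TZVPD. That settles the shape, and I turn to the energy. Counting starts at the starting minimum, in gas-phase electronic energy. The passage through the top costs a 7.6 kcal/mol barrier. The path was traced from a single initial conformer. The end lies at 0.0 kcal/mol against the start, which counts as level. Only this passage was computed, not the one that brings C3 past C4.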